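Two bonds have to break in `CC(C)O[C:1]1=[CH:9][CH2:8][S:3](=O)(=O)[C:2]1(C)C>>CC(C)O[C:1]([CH:9]=[CH2:8])=[C:2](C)C.O=[S:3]=O`: C8-S3 and C2-S3. No bond between separate atoms has to form as drawn. I write that down and move on. S3 carries two oxygens and sits between C8 and C2. Both of its ring bonds go, so S3 leaves with those two oxygens as `O=S=O`. That part is settled.

What stays is a chain of four carbons: C8, C9, C1 and C2. I read it off atom by atom. C8 is a methylene end. C9 bears one hydrogen. C1 bears the isopropoxy group. C2 bears two methyl groups. I check the atoms next. Every carbon of `CC(C)O[C:1]1=[CH:9][CH2:8][S:3](=O)(=O)[C:2]1(C)C` turns up in `[CH2:8]=[CH:9][C:1](OC(C)C)=[C:2](C)C`, and the isopropoxy group stays on C1.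

The ring in the reactant has five atoms. The drawing also moves the double bond. In the reactant it lies between C9 and C1. So C9-C1 drops to a single bond. C8-C9 rises to a double bond. C1-C2 rises to a double bond. That is the bookkeeping done, and I commit to it.

As drawn, from left to right, this step is a cheletropic loss of sulfur dioxide from a 3-sulfolene to a diene.

Now I turn from the drawing to the path, and I fix the ground rules. Energies are given in electronic energy at B3LYP-D3(BJ)/def2-SVP in the gas phase and a barrier is counted from the minimum at the reactant end of the path, unless something else is named. The bond orders are of Wiberg's kind, in the IAO basis. The path has a single stage.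

I begin with the two bonds to S3, C8-S3 and C2-S3. 1% of the way along the stretch of the path in which the bonds change, the electronic energy at B3LYP-D3(BJ)/def2-SVP in the gas phase lies 6.8 kcal/mol above the minimum at the reactant end of the path; C8-S3 measures 1.89 Å (bond order 0.70), C2-S3 measures 1.90 Å (0.67).

Now I want the saddle point. Where does the transition state lie? The transition state lies at 41% of the stretch of the path in which the bonds change. How far have the bond changes come there? Judged by how far the bond changes have come at the transition state, 53% on average (under 40% early, over 60% late), the transition state is central; the per cent of the stretch says where it lies on the way, which is another measure. How high is the barrier? The computed climb to the saddle point comes out as a 20.6 kcal/mol barrier in electronic energy above the minimum at the reactant end of the path at B3LYP-D3(BJ)/def2-SVP in the gas phase. Right beside it stands a 36.1 kcal/mol barrier in electronic energy above the minimum at the reactant end of the path at ωB97M-V/def2-TZVP//B3LYP-D3(BJ)/def2-SVP in the gas phase.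

Then I return to S3 and look at C8-S3 and C2-S3 once more. 50% of the way along the stretch of the path in which the bonds change, the electronic energy at B3LYP-D3(BJ)/def2-SVP in the gas phase lies 19.9 kcal/mol above the minimum at the reactant end of the path; C8-S3 measures 2.58 Å (bond order 0.18), C2-S3 measures 2.24 Å (0.36). The path goes on beyond the point at 50% of that stretch: the energy there is still 18.5 kcal/mol above the minimum at the product end of the path. The calculation gives a 1.4 kcal/mol reaction energy in electronic energy between the minima at the two ends of the path at B3LYP-D3(BJ)/def2-SVP in the gas phase. On the same geometries the more reliable ωB97M-V/def2-TZVP gives this step a reaction energy of +17.5 kcal/mol.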